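The question: the ring `CC(C)[C:4]1=[C:6](C)[CH2:7]N(C)[CH2:1]1` carries an isopropyl group on C4 and the ring `CN1[CH2:1][C:4](OC(F)(F)F)=[C:6](C)[CH2:7]1` carries a trifluoromethoxy group there, so what does this one change do to the barrier for losing dihydrogen?

Both structures share the rest of the ring. C4 and C6 are joined by the double bond, C6 bears a methyl group, and a nitrogen with its own methyl group stands between C1 and C7. C1 carries H1 and C7 carries H7. The reaction as drawn for the isopropyl member is `CC(C)[C:4]1=[C:6](C)[CH2:7]N(C)[CH2:1]1>>CC(C)[c:4]1[c:6](C)[cH:7]n(C)[cH:1]1.[H][H]`. The bond H1-C1 breaks, the bond C7-H7 breaks, and the bond H1-H7 forms, leaving a pyrrole ring. The varied group therefore sits on no atom that loses a hydrogen. Its carbon neighbour C1 does lose one, while C6 stands between the group and C7.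

From these structures the forecaster reasoned that the isopropyl group would push density into the C4-C6 double bond and help the ring reach its pyrrole form. The trifluoromethoxy group was expected to pull density out of that bond and give only some back through its oxygen lone pair. The forecaster mistakenly reasoned that the isopropyl group would also shed an eclipsing contact beside C1 as that carbon flattened, when in fact the group starts out staggered between the hydrogens on C1. On the forecaster's premise, the trifluoromethoxy group should gain less from this flattening. The forecaster concluded that both effects would favour the isopropyl member with the lower barrier, and it guessed the size of the gap as well.

What follows is electronic energy at ωB97M-V/def2-TZVP on geometries from B3LYP-D3(BJ)/def2-SVP in the gas phase wherever nothing else is named, with each barrier counted from the reactant at its lowest located minimum. The blind forecast that the isopropyl member would have the lower barrier holds: the barrier in electronic energy above the reactant at its lowest located minimum at ωB97M-V/def2-TZVP//B3LYP-D3(BJ)/def2-SVP in the gas phase for the isopropyl member, 48.9 kcal/mol, is lower than that for the trifluoromethoxy member, 50.0 kcal/mol. On the size of the gap, the blind forecast of 1.5 kcal/mol for the gap by which the isopropyl member would lie below the other, both barriers taken in electronic energy above the reactant at its lowest located minimum at ωB97M-V/def2-TZVP//B3LYP-D3(BJ)/def2-SVP in the gas phase, came out 0.4 kcal/mol too large, which counts as a hit. In the calculation, the barrier in electronic energy above the reactant at its lowest located minimum at ωB97M-V/def2-TZVP//B3LYP-D3(BJ)/def2-SVP in the gas phase of the trifluoromethoxy member lies 1.1 kcal/mol above that of the isopropyl member.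

Now the transition states. Charges are IAO charges and bond orders are Wiberg bond orders in the IAO basis, at B3LYP-D3(BJ)/def2-SVP. The group stands beside C1. The bond to ask about is H1-C1, with C7-H7 as its counterpart on the other side of the nitrogen. At the transition state of the isopropyl member, H1-C1 and C7-H7 are about equally far along. Turning to the other member, at the transition state of the trifluoromethoxy member, H1-C1 and C7-H7 are about equally far along. As for the place of the saddle point on the path, the transition state is central in both members. Set side by side, the two members are about the same in the share of its change in bond order that H1-H7 has made, the share of its change in bond order that H1-C1 has made, the share of its change in bond order that C7-H7 has made, the charge on H1, the charge on C1, the charge on C7 and the charge on H7, all at the transition state.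

At the end of the step, the reaction energy in electronic energy between the separate, relaxed molecules of the two sides at ωB97M-V/def2-TZVP//B3LYP-D3(BJ)/def2-SVP in the gas phase for the isopropyl member, 8.7 kcal/mol, and that for the trifluoromethoxy member, 9.3 kcal/mol, are about the same. Last comes the level used for the geometries, where the barrier in electronic energy above the reactant at its lowest located minimum at B3LYP-D3(BJ)/def2-SVP in the gas phase for the trifluoromethoxy member, 47.6 kcal/mol, is higher than that for the isopropyl member, 46.3 kcal/mol.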